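Take the labels in this reaction, `O=C(C(F)(F)F)[C:5]#[N+:6][S-:8].C1CC1[C:9](C1CC1)=[O:1]>>O=C(C(F)(F)F)[C:5]1=[N:6][S:8][O:1][C:9]1(C1CC1)C1CC1`: the bonds to be made are C5-C9 and S8-O1. The step drawn here, read from left to right, is a 1,3-dipolar cycloaddition of a nitrile sulfide to a carbonyl group. This way round is one of two ways in which these two partners could add; calculation alone does not settle which way such partners take in an experiment.

What do you have on the left? One partner, `O=C([C:5]#[N+:6][S-:8])C(F)(F)F`, is the nitrile sulfide: C5 carries a triple bond to N6, N6 bears the formal positive charge, and S8, the terminal atom, bears the formal negative charge. What sits on C5? A trifluoroacetyl group, a carbonyl carbon that carries the trifluoromethyl group. The other partner, `[O:1]=[C:9](C1CC1)C1CC1`, is dicyclopropyl ketone: C9 is the carbonyl carbon, double-bonded to O1, and it bears two cyclopropyl groups.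

Where do the new bonds sit? On the nitrile sulfide they start at C5 and S8, the two ends of the chain through N6; on the ketone they start at the two atoms of the carbonyl group, C9 and O1. And which bonds break? None is drawn as breaking. C5-N6 drops from a triple to a double bond, and C9-O1 drops to a single bond.

What is new in the product, `O=C([C:5]1=[N:6][S:8][O:1][C:9]1(C1CC1)C1CC1)C(F)(F)F`? A five-membered ring of C5, N6, S8, O1 and C9, with the formal charges gone. In it C5 bears the trifluoroacetyl group and a double bond to N6, S8 has single bonds to N6 and O1, and C9 has four single bonds, to O1, C5 and both cyclopropyl groups.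

Both barriers are electronic energies in the gas phase, counted from the separated molecules, on geometries from B3LYP-D3(BJ)/def2-SVP. From B3LYP/def2-SVP to B3LYP-D3(BJ)/def2-SVP this step's barrier goes from 25.0 kcal/mol to 14.6 kcal/mol: by -10.4 kcal/mol. The class's own record, 52 steps computed alike: a median move of -7.7 kcal/mol, eight of ten from -9.1 kcal/mol to -6.0 kcal/mol: this step lies under the lower end of that span. For a next step computed alike expect the barrier at B3LYP-D3(BJ)/def2-SVP within 1.7 kcal/mol of its barrier at B3LYP/def2-SVP plus the class's median: in the class itself that held for eight of ten or more of the steps. Left as it stands, this step's 25.0 kcal/mol at B3LYP/def2-SVP lies 10.4 kcal/mol from its barrier at B3LYP-D3(BJ)/def2-SVP; the median puts the sum at 17.3 kcal/mol, a distance of 2.7 kcal/mol: outside the allowance. This step is not among the 52 steps counted.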